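Start with what the ring carries. The ketone `COc1ccccc1[C:2]1=[CH:1][C@@H:8](C)[C:4](=[O:3])[CH2:5]1` has a five-membered ring. The carbonyl carbon C4, double-bonded to O3, stands between two ring carbons: C8, which bears a methyl group, and the methylene C5. C8 is bonded to C1 and C5 to C2. C1 and C2 share the ring's double bond, and C2 bears a phenyl ring with a methoxy group on the neighbouring ring position.

The step as drawn is `COc1ccccc1[C:2]1=[CH:1][C@@H:8](C)[C:4](=[O:3])[CH2:5]1>>COc1ccccc1[C:2](/[CH:1]=[CH:8]\C)=[CH2:5].[C-:4]#[O+:3]`. The step drawn here, read from left to right, is a cheletropic loss of carbon monoxide from a cyclic ketone to a diene. C8-C4 and C5-C4 break, and C4 leaves with O3 as carbon monoxide. C8-C1 and C2-C5 rise to a double bond and C4-O3 to a triple bond, while C1-C2 drops to a single bond.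

What could be foreseen from these structures alone? One would expect the two bonds at C4 to loosen within a single stage, through one transition state and with no intermediate. The forecaster reasoned that C8-C4 should be the weaker of the two since C8 bears the methyl group, so it expected C8-C4 to change before C5-C4. The forecaster reasoned that breaking two carbon-carbon single bonds should be costly, and it guessed a figure for the barrier on those grounds. The forecaster judged that the reaction should release little energy, so the transition state should be central.

In what follows, energies are given in electronic energy at B3LYP-D3(BJ)/def2-SVP in the gas phase, unless something else is named, and a barrier is counted from the minimum at the reactant end of the path, and by bond order is meant the Wiberg bond order in the IAO basis.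

How many stages does the path have? The blind forecast that the path would run in one stage holds: the path runs in one stage.

Take the two bonds at C4, C8-C4 and C5-C4. 2% into the stretch of the path in which the bonds change, the electronic energy at B3LYP-D3(BJ)/def2-SVP in the gas phase stands at 20.4 kcal/mol above the minimum at the reactant end of the path; C8-C4 is 1.62 Å long (bond order 0.89), C5-C4 is 1.60 Å long (0.91).

Where does the transition state lie? The transition state lies at 53% of the stretch of the path in which the bonds change. As for its position, the blind forecast that the transition state would be central holds: judged by how far the bond changes have come, the transition state is central.

How high is the saddle point? The climb comes out as a 59.3 kcal/mol barrier in electronic energy above the minimum at the reactant end of the path at B3LYP-D3(BJ)/def2-SVP in the gas phase. Beside it stands a 61.2 kcal/mol barrier in electronic energy above the minimum at the reactant end of the path at ωB97M-V/def2-TZVP//B3LYP-D3(BJ)/def2-SVP in the gas phase. On the height of the climb, the blind forecast of 50.0 kcal/mol for the barrier in electronic energy above the minimum at the reactant end of the path at B3LYP-D3(BJ)/def2-SVP in the gas phase was 9.3 kcal/mol too low.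

Do C8-C4 and C5-C4 change one after the other, or in step? The blind forecast that C8-C4 would change before C5-C4 along the path does not hold: along the path C5-C4 and C8-C4 change together. Along the way, C8-C4 reaches half of its change at 48% of the stretch of the path in which the bonds change, and C5-C4 reaches half of its change at 47% of that stretch. C5-C4 and C8-C4 are about equally far along at the transition state.

On the other side of the transition state, attention returns to C8-C4 and C5-C4. 99% into the stretch of the path in which the bonds change, the electronic energy at B3LYP-D3(BJ)/def2-SVP in the gas phase stands at 42.0 kcal/mol above the minimum at the reactant end of the path; C8-C4 is 2.62 Å long (bond order 0.06), C5-C4 is 2.65 Å long (0.06). The point at 99% of that stretch is not the path's end: its energy stands 10.7 kcal/mol above the minimum at the product end of the path. The calculation gives a reaction energy in electronic energy between the minima at the two ends of the path at B3LYP-D3(BJ)/def2-SVP in the gas phase that comes to 31.3 kcal/mol. At this level and between these minima, the reaction takes up energy, against the forecaster's guess of a small release. With the geometries unchanged, a better level, ωB97M-V/def2-TZVP, gives this step a reaction energy of +26.2 kcal/mol.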